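What did the forecaster have in hand? The drawn structures, the list of bonds that change, and the question; no energy, no length, no bond order. The reaction as drawn is `Cl[C:2]([CH:6]=[CH2:7])=[CH2:3].O=C1C=C(Cl)C(=O)[CH:1]=[CH:4]1>>O=C1C=C(Cl)C(=O)[C@H:1]2[CH2:7][CH:6]=[C:2](Cl)[CH2:3][C@@H:4]12`. To fix the names, partner A is `[CH2:7]=[CH:6][C:2](=[CH2:3])Cl`, which bears C2, C3, C6 and C7, and partner B is `O=C1[CH:4]=[CH:1]C(=O)C(Cl)=C1`, which bears C1 and C4. Read off the drawing, C7-C1 forms and C3-C4 forms, so a new six-membered ring closes onto the ring that was already there. A chlorine atom stands on C2, next to C3. A second chlorine atom stands on the other double bond of partner B, away from C1 and C4, and each of these two carbons has a carbonyl group as its neighbour.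

From this the forecaster reasoned that the double bond between two carbonyl groups should be a willing partner for a four-carbon unit that its chlorine would perturb only mildly. It expected a barrier of middling height for such a pair in the gas phase. On the lengths, the forecaster argued that the chlorine on C2 should give C3 the greater share of the frontier density, so that C3-C4 would be the shorter of the two new bonds. It thought that C1 and C4 would be almost alike, so that the difference between the two lengths should stay small. On the look of the saddle point, the forecaster judged that both new bonds would still be long and that the barrier and the energy released would balance out to a central transition state.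

What has to be known first? Whether there is one saddle point at all between the two sides. In the calculation the path runs in one stage, and the saddle point has a single imaginary frequency of 434i cm-1. The reacting atoms form a ring of six atoms there, and the arrangement is exo.

How long are the new bonds at that point? The optimised structure has C7-C1 measuring 2.32 Å at the transition state. The forecast of 2.31 Å for C7-C1 came out 0.01 Å too short, which counts as a hit. The other contact appears as C3-C4 measuring 2.20 Å. For this second length, the forecast of 2.20 Å for C3-C4 came out exactly right, which counts as a hit.

How high does the saddle point lie? An answer needs a convention: the level is ωB97M-V/def2-TZVP//B3LYP-D3(BJ)/def2-SVP in the gas phase and the energies are given in electronic energy, unless something else is named; a barrier is counted from the separated molecules. A sceptic also asks how the answer depends on the functional, and here the barrier in electronic energy above the separated molecules in the gas phase, always with the saddle point and the minima on both sides as optimised at B3LYP-D3(BJ)/def2-SVP, comes to 9.5 kcal/mol at B3LYP-D3(BJ)/def2-SVP, 12.6 kcal/mol at B3LYP-D3(BJ)/def2-TZVP, 9.7 kcal/mol at PBE0-D3(BJ)/def2-TZVP, 14.7 kcal/mol at ωB97X-D/6-311+G(d,p) and 16.0 kcal/mol at ωB97M-V/def2-TZVP. On the height, then: the blind forecast of 17.0 kcal/mol for the barrier in electronic energy above the separated molecules at ωB97M-V/def2-TZVP//B3LYP-D3(BJ)/def2-SVP in the gas phase came out 1.0 kcal/mol too high, which counts as a hit.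

What lies on the far side? The product sits at a -45.9 kcal/mol reaction energy in electronic energy between the separate, relaxed molecules of the two sides at ωB97M-V/def2-TZVP//B3LYP-D3(BJ)/def2-SVP in the gas phase.

How far have the bonds come by the saddle point? Lengths alone do not tell that, and a measure must be agreed: the charges are IAO charges and the bond orders are of Wiberg's kind, in the IAO basis, at B3LYP-D3(BJ)/def2-SVP. By that measure C7-C1 stands at 32% of its change in bond order at the transition state, and C3-C4 stands at 37% of its change in bond order. Over both, on average the two forming bonds stand at 34% of their change in bond order. As to where on the path the saddle point stands, the blind forecast that the transition state would be central does not hold: the transition state is early.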